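Let us put on the board what the forecaster could see, and what not. It had the two structures, `C[O:7][C@@H:2](O)[N:4](O)[OH:9]` and `C[O:7][N:4](O)[CH:2](O)[OH:9]`, the list of bonds that change, and the question. It had no geometry and no energy.

We read the drawing ourselves. C2 and N4 are joined, and they stay joined. The methoxy oxygen O7 sits on C2 and the hydroxyl oxygen O9 sits on N4. In the product the two oxygens have changed places. That means C2-O7 breaks and N4-O9 breaks, while N4-O7 forms and C2-O9 forms. The reacting atoms C2, O7, N4 and O9 make a ring of four atoms at the transition state.

Now the forecast. The forecaster pictured one motion in which both oxygens migrate across the carbon-nitrogen bond. It reasoned that a square arrangement should give the migrating oxygens poor overlap, with partial bonds that would be long and bent. It thought that the hydroxyl groups on C2 and N4 could help by lending lone-pair density. It argued that the nitrogen-oxygen bond should be easier to break than a carbon-oxygen bond. On the barrier, the forecaster concluded that such an exchange should still cost a great deal. The forecaster reasoned that both sides carry the same count of each bond type, so the energy change should be close to nothing. From that it inferred that the transition state would be central. It expected N4-O7 and N4-O9 to be stretched to much the same degree, and it guessed that the forming bond would be the slightly longer of the two, since it thought the methoxy oxygen should arrive later.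

We turn to the optimised saddle point and begin at nitrogen. The forming bond appears as N4-O7 at 2.00 Å at the transition state, and it ends as N4-O7 at 1.40 Å at the product end of the path. On that distance, the blind forecast of 1.95 Å for N4-O7 at the transition state came out 0.05 Å too short, which counts as a hit. The hydroxyl oxygen starts from N4-O9 at 1.43 Å at the reactant end of the path, and the saddle point has N4-O9 at 2.17 Å at the transition state. The forecast of 1.85 Å for N4-O9 came out 0.32 Å too short. The guess that the forming bond would be the longer of the two did not hold, since N4-O7 is the shorter at the transition state. On the carbon side we find C2-O9 at 1.87 Å and C2-O7 at 1.76 Å.

How far has each bond come? A word on terms: by bond order is meant the Wiberg bond order in the IAO basis, by charge the IAO charge, at B3LYP-D3(BJ)/def2-SVP. At nitrogen, N4-O9 has made 80% of its change in bond order at the transition state, whereas N4-O7 has made 32% of its change in bond order. At carbon, C2-O7 has made 55% of its change in bond order and C2-O9 has made 37% of its change in bond order. Over the whole ring, the four forming and breaking bonds have made 51% of their change in bond order on average. As to where the saddle point lies, the blind forecast that the transition state would be central holds: this is a central transition state.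

What remains is the height, and for that we fix our convention: barriers are counted from the minimum at the reactant end of the path; unless something else is named they are given in electronic energy, in the gas phase, at ωB97M-V/def2-TZVP//B3LYP-D3(BJ)/def2-SVP. The two ends of the path are linked by a -3.3 kcal/mol reaction energy in electronic energy between the minima at the two ends of the path at ωB97M-V/def2-TZVP//B3LYP-D3(BJ)/def2-SVP in the gas phase. At this level and between these minima, the step runs further downhill than the forecaster's guess of close to nothing. For the climb, the barrier in electronic energy above the minimum at the reactant end of the path in the gas phase, always with the saddle point and the minima on both sides as optimised at B3LYP-D3(BJ)/def2-SVP, comes to 70.0 kcal/mol at B3LYP-D3(BJ)/def2-SVP, 82.5 kcal/mol at M06-2X/def2-TZVP and 76.4 kcal/mol at ωB97M-V/def2-TZVP. Against the last of these values, the blind forecast of 45.0 kcal/mol for the barrier in electronic energy above the minimum at the reactant end of the path at ωB97M-V/def2-TZVP//B3LYP-D3(BJ)/def2-SVP in the gas phase came out 31.4 kcal/mol too low.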